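Start at the reactant end of the path, where no bond has begun to change; the step as drawn is `C[Si](C)(C)O/[CH:1]=[CH:8]/[CH2:9][N:5]=[N+:6]=[N-:4]>>C[Si](C)(C)O[C@@H:1]([CH:8]=[CH2:9])[N:4]=[N+:6]=[N-:5]`. The step drawn here, read from left to right, is a [3,3]-sigmatropic shift of an allylic azide (Winstein rearrangement).

The reactant, `C[Si](C)(C)O/[CH:1]=[CH:8]/[CH2:9][N:5]=[N+:6]=[N-:4]`, is an open chain. C1 carries one hydrogen and the trimethylsilyloxy group, attached through its oxygen, and a double bond joins C1 to C8. C8 carries one hydrogen and is bonded to C9, a methylene carbon. The double bond is drawn trans, with the oxygen on C1 and C9 on C8 on opposite sides. C9 holds the azide group through N5. The three nitrogens stand in a row, N5, N6 and N4, with N4 at the free end. They are drawn with two double bonds, a positive formal charge on N6 and a negative formal charge on N4.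

Read along the chain from C1, the atoms run C1, C8, C9, N5, N6, N4: six atoms, and the two that must meet are the two ends of that row. In this step N4-C1 forms and N5-C9 breaks. These are the one bond made and the one bond lost in the drawing. C8-C1 drops to a single bond, and C9-C8 rises to a double bond.

The product, `[CH2:9]=[CH:8][C@@H:1]([N:4]=[N+:6]=[N-:5])O[Si](C)(C)C`, has the azide group on the other end of the three-carbon unit, and the nitrogens have changed roles. N4 is now the nitrogen bonded to carbon and N5 is the free end, with the negative formal charge on N5. N6 keeps the positive formal charge, and the nitrogens are again drawn with two double bonds. C8 and C9 make up a vinyl group with a methylene end.

At the reacting carbons the two ends differ. C1, which takes up the azide group, bears the trimethylsilyloxy group and one hydrogen, and in the product it has four different substituents, drawn with a defined configuration. C9, which gives up the azide group, bears two hydrogens and no other group. The carbon-oxygen bond at C1 and the silicon with its three methyl groups are unchanged in the drawing.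

A bond's progress is the share made of its change in Wiberg bond order from end to end of the path; the energies, electronic, in the gas phase, at B3LYP-D3(BJ)/def2-SVP, count from the minimum at the reactant end of the path. 21.0 kcal/mol is the barrier, +3.7 kcal/mol the reaction energy. The saddle point has N4-C1 at 2.21 Å (bond order 0.28) and N5-C9 at 2.28 Å (bond order 0.26). There the two forming and breaking bonds have come 52% of their way on the mean; in its class, 47 steps computed alike, the median is 53% and eight of ten lie between 50% and 54%: this step lies inside that span. Cut in two at their median reaction energy, +3.7 kcal/mol, these steps part so: the less uphill half has its saddle points at a median of 50%, the other half at 54%: in this class the bonds have come less far at the saddle points of the less uphill steps; this step is of the less uphill half. Three classes computed alike, in the order of their median reaction energies, each with that median and with the median of how far the bonds have come at its saddle points: 70 steps of the kind a diimide reduction of an alkyne: -89.3 kcal/mol, 15%; 151 steps of the kind a transfer of two hydrogens from an amine borane to a carbonyl group: -16.4 kcal/mol, 38%; this step's own class, 47 steps: +3.7 kcal/mol, 53%. In 0 of every 100 steps of this step's class the bond that stands in N4-C1's place is further along at the saddle point than the one in N5-C9's, in 94 the other way round; in 6 the two are level or no call can be made; in this step N5-C9 is the further along. On a next step of this step's class allow for 3 points to either side of the class's median: eight of ten or more of its steps lie within that; less far the less uphill that next step is.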